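`C[C:2](C)=[CH2:3].CO[NH:9][CH3:7]`

As drawn, two methyl groups sit on C2 of the alkene, C3 is its unsubstituted methylene end, and N9 of the amine carries a methoxy group beside its hydrogen H9 and the methyl carbon C7: `C[C:2](C)=[CH2:3].CO[NH:9][CH3:7]>>CO[N:9]=[CH2:7].C[CH:2](C)[CH3:3]`. In this step, as in every member of its class, two carbon-hydrogen bonds form, a carbon-hydrogen bond breaks, a hydrogen-nitrogen bond breaks, a carbon-nitrogen single bond becomes a double bond and a carbon-carbon double bond becomes a single bond; the members are steps that start from two molecules, all from a public data set and recomputed here. The sorting looks at the changing bonds and at which of them share an atom, at nothing beyond in the molecules; the members hold up to 10 non-hydrogen atoms. The alkene is isobutene, and the amine is the methoxy derivative of methylamine. C7 bears three hydrogens, H7 among them; C3 bears two, and C2 bears none. The two hydrogens that the alkene takes up come from adjacent atoms of the amine, H9 from N9 and H7 from C7. H9-N9 breaks and C2-H9 forms; H7-C7 breaks and C3-H7 forms. In the same step C7-N9 rises to a double bond and C2-C3 drops to a single bond. At the saddle point the reacting atoms C2, C3, H7, C7, N9 and H9 form a ring of six atoms. The products are isobutane, in which C2 now bears the former H9 and C3 has become a methyl group, and the methyl oxime ether of formaldehyde, with a methylene end on the new C7-N9 double bond. In this class two molecules meet at the saddle point; its barriers here are measured from the separated molecules, at B3LYP-D3(BJ)/def2-SVP, gas phase, on that level's own geometries and harmonic frequencies. Vibrations keep half a quantum each even at absolute zero: the zero-point energy; its change on the way to the saddle point goes into the barrier. For this step the calculation gives 33.7 kcal/mol in electronic energy and 30.0 kcal/mol with zero-point energy: its correction is -3.7 kcal/mol. -3.2 kcal/mol is the median correction over 51 of the class's steps, and -3.7 kcal/mol to -2.8 kcal/mol holds four in five of them; the step told here lies at the lower end of that range. For a further step of the class: its electronic barrier less 3.2 kcal/mol, margin 0.5 kcal/mol: enough in at least four of five counted steps. 33.7 kcal/mol less 3.2 kcal/mol leaves 30.5 kcal/mol; computed: 30.0 kcal/mol; the gap, 0.5 kcal/mol, lies inside the margin. B3LYP-D3(BJ)/def2-SVP puts this step's electronic barrier too low: on the same geometries ωB97M-V/def2-TZVP gives 43.8 kcal/mol.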